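`O=c1o[cH:5][cH:2][cH:7][cH:9]1.C[C:6](C)=[CH2:4]>>C[C:6]1(C)[C@H:5]2OC(=O)[C@H:9]([CH:7]=[CH:2]2)[CH2:4]1`

`O=c1o[cH:5][cH:2][cH:7][cH:9]1.CN(C)C(=O)[C:6](C)=[CH2:4]>>CN(C)C(=O)[C@:6]1(C)[C@H:5]2OC(=O)[C@H:9]([CH:7]=[CH:2]2)[CH2:4]1`

The two reactions drawn here belong to one class: read from left to right, each is a Diels-Alder reaction of a 2-pyrone with an alkene.

One group separates these two drawings: C6 of the alkene carries a second methyl group in the methyl member and a dimethylcarbamoyl group in the dimethylcarbamoyl member. That group is tied to C6 through its carbonyl carbon, and its nitrogen bears two methyl groups. In both members C6 also holds one methyl group and is double-bonded to C4, a bare methylene end.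

The other partner is the same pyrone in both reactions. It is a six-membered ring of five carbons and one oxygen, with a carbonyl carbon next to the ring oxygen. Going round from the ring oxygen, you meet C5, C2, C7 and C9, then the carbonyl carbon again. Those four labelled carbons make up the diene, with C5 and C9 as its ends.

Two bonds form in each reaction: C9-C4 and C5-C6. As drawn, no bond breaks. C2-C5 drops to a single bond, C9-C7 drops to a single bond, and C4-C6 drops to a single bond. C7-C2 rises to a double bond.

The changed group sits directly on C6, an atom that gains a bond. Each product is a bridged bicyclic lactone, with the ring oxygen and the carbonyl carbon forming the bridge between C5 and C9.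

For either member a barrier is the height above the separated molecules; at 1.0 kcal/mol or less a gap counts as too close to call; the geometries come from the gas phase for both media; the numbers compared are electronic energies at B3LYP-D3(BJ)/def2-SVP. The methyl member's barrier stands at 18.5 kcal/mol and the dimethylcarbamoyl member's at 17.3 kcal/mol in the gas phase: the dimethylcarbamoyl member has the lower one, by 1.2 kcal/mol. The methyl member comes to a barrier of 19.0 kcal/mol in a conductor-like polarizable continuum model of acetonitrile, the dimethylcarbamoyl member to one of 19.2 kcal/mol: the two lie 0.2 kcal/mol apart, too close to call. Between the gas phase and the conductor-like model of acetonitrile the two barriers move by +0.5 kcal/mol (the methyl member) and +1.9 kcal/mol (the dimethylcarbamoyl member); the dimethylcarbamoyl member's barrier less the methyl member's makes a gap of -1.2 kcal/mol before the change and of +0.2 kcal/mol after, a move of 1.4 kcal/mol. Taking the counted pairs of the class together, 178 pairs of 125 reactions, a barrier's move has a median size of 0.6 kcal/mol, a gap's move one of 0.7 kcal/mol, and eight of ten gaps move by no more than 1.2 kcal/mol; counted over the 128 pairs whose gap is called in the gas phase: the same order in the conductor-like model of acetonitrile in 111, the other order in none, too close to call in 17; the count holds this pair too. Should a further pair of this class come up, what the gap is in the gas phase serves as the estimate in the conductor-like model of acetonitrile, and 1.2 kcal/mol is what eight of ten keep within; a barrier by itself moves by 0.6 kcal/mol in the median, no further than a gap (0.7 kcal/mol); these numbers are on the change of medium alone, not on how true the continuum model is. Worked on this pair: a move of 1.4 kcal/mol, beyond the 1.2 kcal/mol that eight of ten keep; and the order that is called in the gas phase cannot be called in the conductor-like model of acetonitrile.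

How often such an estimate holds was counted on some computed cases of the class; for further cases it may hold less often.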